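Notes to self on the ring expansion `NC1C=[CH:3][CH:4]1[CH:8]=[C:2]=O>>NC1C=[CH:3][C:2](=O)[CH:8]=[CH:4]1`. The forecaster's first thought was that this should be a shift of C3 from C4 over to C2 across the ketene arm. What the drawing shows: the reactant `NC1C=[CH:3][CH:4]1[CH:8]=[C:2]=O` is a four-membered ring with one double bond, an amino group on one saturated ring carbon and the ketene side chain on the other, C4. C8 links C4 to the ketene carbon C2. In the product `NC1C=[CH:3][C:2](=O)[CH:8]=[CH:4]1` the ring has six members, and C2 sits in it as the carbonyl carbon. To get there, C2-C3 forms and C3-C4 breaks. In the drawn structures C8-C4 rises to a double bond and C2-C8 drops to a single bond.

Now the forecast, kept short. The forecaster reasoned that the groups on the reacting atoms should make the shift easier than a bare carbon shift of this type. It mistakenly thought that the amino group would feed electron density toward C3, though that group sits on a saturated carbon and is not conjugated with C3. It reasoned that C2 would be the electron-hungry partner, and that any negative charge building up could spread onto the ketene oxygen and along C8. The forecaster pictured a push-pull process, with C3 expected to reach for C2 while C3-C4 would loosen. From this supposed support at both ends the forecaster concluded that the barrier should be moderate. The forecaster also argued that opening the small ring and making the conjugated dienone should release a lot of energy. It inferred that the transition state would therefore lie on the reactant side. Accordingly C3-C4 was expected to be only moderately stretched, and the C2-C3 contact was expected to be still long.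

On to the calculation, geometry ahead of energies. At the saddle point the reacting atoms C2, C3, C4 and C8 form a ring of four atoms. For the new bond, the optimised structure has a C2-C3 distance of 1.86 Å at the transition state, to be set beside a C2-C3 distance of 1.48 Å at the product end of the path. The blind forecast of 2.25 Å for C2-C3 at the transition state is 0.39 Å longer than the calculated value. For the bond that opens, the starting value is a C3-C4 distance of 1.52 Å at the reactant end of the path, and at the saddle point there is a C3-C4 distance of 2.01 Å at the transition state. On this second distance: the forecast of 1.90 Å for C3-C4 is 0.11 Å shorter than the calculated value and counts as a hit.

Next question: how far along are the bonds electronically? One convention to fix for that: by bond order is meant the Wiberg bond order in the IAO basis, by charge the IAO charge. The computed structure carries a C2-C3 bond order of 0.54 at the transition state and a C3-C4 bond order of 0.49. The two bonds of the side arm show a C8-C4 bond order of 1.23 and a C2-C8 bond order of 1.42. As a measure of progress, the two forming and breaking bonds have made 52% of their change in bond order on average. Also worth noting down: along the path the bonds change in one stage, with a synchronicity of 1.00 at the transition state. As for where the saddle point sits on the path, the blind forecast that the transition state would be early does not hold: this is a central transition state.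

Energies are what remains. Convention for these notes: energies are given in electronic energy at B3LYP-D3(BJ)/def2-SVP in the gas phase, unless something else is named, and a barrier is counted from the minimum at the reactant end of the path. The two ends of the path are separated by a reaction energy of -38.7 kcal/mol in electronic energy between the minima at the two ends of the path at B3LYP-D3(BJ)/def2-SVP in the gas phase. The climb to the saddle point comes out as a barrier in electronic energy above the minimum at the reactant end of the path at B3LYP-D3(BJ)/def2-SVP in the gas phase that comes to 55.4 kcal/mol. The blind forecast of 24.0 kcal/mol for the barrier in electronic energy above the minimum at the reactant end of the path at B3LYP-D3(BJ)/def2-SVP in the gas phase lies 31.4 kcal/mol under the calculated value.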